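`CC[CH:9]=[N+:4]=[N-:3].CC(C)[C:8]#[CH:1]`

I start with what is drawn. C9 carries an ethyl group and one hydrogen, and it sits next to N4, with N3 at the end of the chain. On the other partner, C8 carries an isopropyl group and C1 carries one hydrogen. Those two carbons are the ends of the triple bond. I write the step down: `CC[CH:9]=[N+:4]=[N-:3].CC(C)[C:8]#[CH:1]>>CC[C@H:9]1[N:4]=[N:3][C:8](C(C)C)=[CH:1]1`.

The step drawn here, read from left to right, is a 1,3-dipolar cycloaddition of a diazo compound to an alkyne.

Now I count the changes. Two new bonds must appear. C9-C1 forms. N3-C8 forms. C9-N4 drops to a single bond. C1-C8 drops to a double bond. The product ring holds five atoms: C9, N4, N3, C8 and C1.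

What should that cost? The forecaster reasoned that an unactivated alkyne was a poor dipolarophile. It thought the ethyl group on C9 should help slightly. The forecaster judged the isopropyl group on C8 a weak donor that would raise the alkyne's lowest unoccupied orbital. The forecaster expected a barrier typical of a thermal addition with no activating group on the alkyne.

What should the step release? The forecaster reasoned that two pi bonds would be traded for two sigma bonds, and that the step would be strongly exothermic. It reasoned that the high energy of the diazo compound would add to the driving force.

I commit to those two questions and turn to the calculation. The setting, unless another is named: electronic energy, ωB97M-V/def2-TZVP//B3LYP-D3(BJ)/def2-SVP, the gas phase, with a barrier measured from the separated molecules.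

First the climb. The calculation finds a 13.9 kcal/mol barrier at ωB97M-V/def2-TZVP//B3LYP-D3(BJ)/def2-SVP in the gas phase, in electronic energy, above the separated molecules. The blind forecast of 18.0 kcal/mol for the barrier in electronic energy above the separated molecules at ωB97M-V/def2-TZVP//B3LYP-D3(BJ)/def2-SVP in the gas phase came out 4.1 kcal/mol too high.

Next I keep the same geometries and change the level. Side by side, the barrier in electronic energy above the separated molecules in the gas phase, always with the saddle point and the minima on both sides as optimised at B3LYP-D3(BJ)/def2-SVP, comes to 10.4 kcal/mol at B3LYP-D3(BJ)/def2-SVP, 9.1 kcal/mol at B3LYP-D3(BJ)/6-31G(d), 13.4 kcal/mol at ωB97X-D/def2-SVP, 16.1 kcal/mol at ωB97X-D/def2-TZVP and 13.9 kcal/mol at ωB97M-V/def2-TZVP.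

I take the shifts one at a time. Set against B3LYP-D3(BJ)/def2-SVP, B3LYP-D3(BJ)/6-31G(d)//B3LYP-D3(BJ)/def2-SVP lowers the barrier, counted from the separated molecules, by 1.3 kcal/mol; both barriers are in electronic energy in the gas phase. I go on to the next one. Set against B3LYP-D3(BJ)/def2-SVP, ωB97X-D/def2-SVP//B3LYP-D3(BJ)/def2-SVP raises the barrier, counted from the separated molecules, by 3.0 kcal/mol; both barriers are in electronic energy in the gas phase. One remains. Set against B3LYP-D3(BJ)/def2-SVP, ωB97X-D/def2-TZVP//B3LYP-D3(BJ)/def2-SVP raises the barrier, counted from the separated molecules, by 5.7 kcal/mol; both barriers are in electronic energy in the gas phase.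

Where does the step lead? The path has a reaction energy of -52.8 kcal/mol at B3LYP-D3(BJ)/def2-SVP in the gas phase, in electronic energy, between the minima at the two ends of the path. It also has a reaction energy of -56.3 kcal/mol at ωB97M-V/def2-TZVP//B3LYP-D3(BJ)/def2-SVP in the gas phase, in electronic energy, between the minima at the two ends of the path. The step has a reaction energy of -60.0 kcal/mol at ωB97M-V/def2-TZVP//B3LYP-D3(BJ)/def2-SVP in the gas phase, in electronic energy, between the separate, relaxed molecules of the two sides. The blind forecast of -42.0 kcal/mol for the reaction energy in electronic energy between the separate, relaxed molecules of the two sides at ωB97M-V/def2-TZVP//B3LYP-D3(BJ)/def2-SVP in the gas phase came out 18.0 kcal/mol too high.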